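Two chlorine atoms and two neighbouring carbonyl groups are what sit at the reacting atoms of `Cl[C:4]1=[C:2](Cl)[C:5](=[O:10])[C:7](=[O:6])[O:8]1>>[O+:6]#[C-:7].Cl[C:4](=[O:8])[C:2](Cl)=[C:5]=[O:10]`. The step drawn here, read from left to right, is a loss of carbon monoxide from a furan-2,3-dione to an alpha-oxoketene.

The reactant `[O:6]=[C:7]1[O:8][C:4](Cl)=[C:2](Cl)[C:5]1=[O:10]` is a single five-membered ring of four carbons and one oxygen, and it carries no hydrogen at all. Going round by labels: O8 is bonded to C4 and to C7. C4 bears one chlorine and is drawn double to C2, which bears the other chlorine. C2 is singly bonded to C5, a ketone carbon carrying O10. C5 is singly bonded to C7, which carries O6 as a carbonyl oxygen and closes the ring through O8, so C7 is the carbonyl carbon of a cyclic ester. The two carbonyl carbons, C5 and C7, are directly bonded to each other.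

Two molecules stand on the right. `[C-:7]#[O+:6]` is carbon monoxide, made of C7 and O6, with formal charges on both atoms. `O=C=C(Cl)C(=O)Cl` is an open chain holding all the other atoms.

Two bonds break, O8-C7 and C7-C5, and both of them are at C7, so the ring opens and C7 has O6 as its one partner. C7-O6 rises to a triple bond. O8 has C4 as its one partner, and O8-C4 rises to a double bond, so C4, with its chlorine, is the carbon of an acyl chloride. C2-C4 drops to a single bond and C5-C2 rises to a double bond. C5-O10 is drawn double on both sides, so C5 is the ketene carbon, bonded to C2 and O10 alone, and C2 keeps its chlorine.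

On geometries from B3LYP-D3(BJ)/def2-SVP throughout: electronic energies in the gas phase, with barriers from the reactant at its lowest located minimum. At B3LYP-D3(BJ)/def2-SVP this step's barrier is 21.6 kcal/mol, at B3LYP-D3(BJ)/def2-TZVP 19.1 kcal/mol: a move by -2.5 kcal/mol. Among the 219 steps of its class computed alike the median move is -3.4 kcal/mol; between -4.3 kcal/mol and -2.9 kcal/mol lie eight of ten: this step lies over the upper end of that span. The barrier at B3LYP-D3(BJ)/def2-SVP with the class's median added came within 0.9 kcal/mol of the barrier at B3LYP-D3(BJ)/def2-TZVP in eight of ten or more of these steps: allow for as much on a next step of the class. Tried on this step: 18.2 kcal/mol expected, 19.1 kcal/mol found at B3LYP-D3(BJ)/def2-TZVP: off by 0.9 kcal/mol, inside the allowance.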